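`Br[C:6]#[N+:7][O-:1].CC(C)(C)[C:3](c1ncco1)=[S:4]>>CC(C)(C)[C@@:3]1(c2ncco2)[O:1][N:7]=[C:6](Br)[S:4]1`

`Cl[C:6]#[N+:7][O-:1].CC(C)(C)[C:3](c1ncco1)=[S:4]>>CC(C)(C)[C@:3]1(c2ncco2)[O:1][N:7]=[C:6](Cl)[S:4]1`

Taken from left to right as drawn, the one reaction is a 1,3-dipolar cycloaddition of a nitrile oxide to a thiocarbonyl group and so is the other.

The bromo member and the chloro member start from the same thiocarbonyl partner, `CC(C)(C)[C:3](=[S:4])c1ncco1`, in which C3 carries a tert-butyl group and an oxazole ring and is double-bonded to S4. Beside it on the left-hand side stands a nitrile oxide, a chain of C6, N7 and O1 with a triple bond between C6 and N7, a formal positive charge on N7 and a formal negative charge on O1: `[O-:1][N+:7]#[C:6]Br` in the bromo member, `[O-:1][N+:7]#[C:6]Cl` in the chloro member. The right-hand side is a single molecule, `CC(C)(C)[C@@:3]1(c2ncco2)[O:1][N:7]=[C:6](Br)[S:4]1` in the bromo member and `CC(C)(C)[C@:3]1(c2ncco2)[O:1][N:7]=[C:6](Cl)[S:4]1` in the chloro member, and its ring has five atoms: C3, O1, N7, C6 and S4. The formal charges are gone there. Two bonds are new on the right-hand side: C6-S4 forms, and O1-C3 forms. None of the bonds between the labelled atoms is gone outright. S4-C3 drops to a single bond. C6-N7 is drawn triple on the left and double on the right. The one group changed from one member to the other is the halogen: bromine in the bromo member, chlorine in the chloro member. On both sides it sits directly on C6, an atom whose bonds change.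

The level B3LYP-D3(BJ)/def2-SVP and electronic energy are common to the four reaction energies; reaction energies are ranked with their signs, the more negative being the lower, and not ranked at 1.0 kcal/mol or less apart; reactants and products keep their gas-phase structures, and the solvent model is applied to these in a single-point calculation; for both members the reaction energy is taken between the separate, relaxed molecules of the two sides, right-hand side less left-hand side.

In the gas phase, -43.0 kcal/mol is computed as the reaction energy of the bromo member, -45.6 kcal/mol as that of the chloro member; the chloro member's reaction energy is the lower of the two, by 2.6 kcal/mol.

The bromo member has a reaction energy of -40.5 kcal/mol in a conductor-like polarizable continuum model of acetonitrile, the chloro member one of -43.1 kcal/mol; the two differ by 2.6 kcal/mol, with the chloro member the lower.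

Run the chloro member's reaction forwards and the bromo member's backwards, on paper: the energy of that exchange is the chloro member's reaction energy less the bromo member's.

The bromo member's reaction energy shifts by +2.5 kcal/mol between the gas phase and the conductor-like model of acetonitrile; the chloro member's shifts by +2.5 kcal/mol: the difference stays at -2.6 kcal/mol, the same to the tenth.

For this class the count runs over 83 pairs, which draw on 59 reactions: this change of medium shifts a reaction energy by 2.1 kcal/mol and the difference within a pair by 0.2 kcal/mol, median sizes; in eight pairs out of ten the difference changes by at most 0.9 kcal/mol; a lower member is named in the gas phase in 55 pairs; in the conductor-like model of acetonitrile that member stays lower in 53, gives way in none, and the call is too close in 2; that count includes this pair.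

On a further pair from this class, carry the difference in the gas phase over unchanged; eight times out of ten the difference in the conductor-like model of acetonitrile lies within 0.9 kcal/mol of that; the lower member stays the lower in 53 of 55 pairs that can be ranked; the 0.2 kcal/mol of a difference compares with 2.1 kcal/mol for a reaction energy on its own: at least double; the accuracy of the continuum model is not what these counts test.

In this pair the difference is the same to the tenth at both settings, within the rule's 0.9 kcal/mol; the chloro member stays the lower member, in the gas phase and in the conductor-like model of acetonitrile.

How often such an estimate holds was counted on some computed cases of the class; for further cases it may hold less often.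

On the same geometries the more reliable ωB97M-V/def2-TZVP gives gas-phase reaction energies of -52.1 kcal/mol for the bromo member and -54.8 kcal/mol for the chloro member.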